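Which groups sit at the reacting atoms? The drawing holds them: `CC(C)O[CH2:8][CH2:6][Se@:9](C)=[O:5]>>CC(C)O[CH:8]=[CH2:6].C[Se:9][OH:5]`. As drawn, from left to right, this step is a selenoxide syn elimination.

What is the reactant? In `CC(C)O[CH2:8][CH2:6][Se@:9](C)=[O:5]`, C8 carries an isopropoxy group through its oxygen and two hydrogens, one of them H8. C8 is bonded to C6, a methylene carbon. C6 is bonded to Se9, which carries a methyl group and a doubly bonded O5, and Se9 is drawn with a defined configuration.

What stands on the product side? There are two molecules. One is the isopropyl vinyl ether `[CH2:6]=[CH:8]OC(C)C`, with the isopropoxy group on C8. The other is `C[Se:9][OH:5]`, in which Se9 carries the methyl group and O5, and O5 carries the former H8.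

Which bonds differ between the two sides? H8-O5 is new. H8-C8 and C6-Se9 are gone. H8 passes from C8 to O5. C8-C6 rises to a double bond, and Se9-O5 drops to a single bond.

Each reaction energy is taken between the separate, relaxed molecules of the two sides; all energies are electronic energies in the gas phase; one set of geometries, optimised at B3LYP-D3(BJ)/def2-SVP, serves both levels. At B3LYP/def2-SVP this step's reaction energy is -6.7 kcal/mol; at B3LYP-D3(BJ)/def2-SVP it is -0.5 kcal/mol, a shift of +6.2 kcal/mol. Among the 99 steps counted for this class, the shift has a median of +8.2 kcal/mol, eight of ten from +6.4 kcal/mol to +11.7 kcal/mol; this step, one of those counted, lies under that span. On a further step of the class, the class's rule gives its reaction energy at B3LYP-D3(BJ)/def2-SVP as the one at B3LYP/def2-SVP plus 8.2 kcal/mol, allowing 3.5 kcal/mol, that span's farthest reach from its median; the margin tells how well the one level can stand in for the other in this class, not how accurate either is. Applied to this step, the rule turns -6.7 kcal/mol into 1.5 kcal/mol (plus 8.2 kcal/mol); the value computed at B3LYP-D3(BJ)/def2-SVP is -0.5 kcal/mol; 2.0 kcal/mol apart, inside the margin; a step beyond the span's end nearer the median can still lie inside the margin, which is the span's longer side.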